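The bonds to make and break in `C[C:3](C)([OH:7])[CH2:1][O:9]N>>C[C:3](C)([O:9]N)[CH2:1][OH:7]` are these: C3-O9 and C1-O7 form, while C3-O7 and C1-O9 break. The steps of one class all share one pattern of changing bonds between the same elements; in this step two carbon-oxygen bonds form and two carbon-oxygen bonds break; the members are steps that start from one molecule, taken from two public data sets and computed anew. The sorting looks at the changing bonds and at which of them share an atom, at nothing beyond in the molecule; the members hold up to 9 non-hydrogen atoms.

The reactant is a small open-chain alcohol with an aminooxy group at its other end. It has seven non-hydrogen atoms: four carbons, two oxygens and one nitrogen. The drawing shows no ring in it and no formal charge. C3 is a tertiary carbon that carries two methyl groups, the hydroxyl oxygen O7 and the methylene carbon C1. C1 carries two hydrogens besides C3 and O9. O7 bears one hydrogen, and O9 links C1 to the nitrogen of an amino group. The two oxygens stand on neighbouring carbons, with C3 joined directly to C1. At the saddle point the reacting atoms C1, C3, O7 and O9 form a ring of four atoms. The product `C[C:3](C)([CH2:1][OH:7])[O:9]N` has the aminooxy group on the tertiary carbon, where C3-O9 is a new bond, and a primary hydroxyl group on the methylene carbon, where C1-O7 is a new bond.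

Electronic energies in the gas phase, barriers from the minimum at the reactant end of the path; both levels on geometries from B3LYP-D3(BJ)/def2-SVP. 88.5 kcal/mol at M06-2X/def2-TZVP, 82.8 kcal/mol at ωB97M-V/def2-TZVP: this step's barrier moves by -5.7 kcal/mol between the two. Among the 127 steps of its class computed alike the median move is -5.4 kcal/mol; between -6.3 kcal/mol and -3.8 kcal/mol lie eight of ten: this step lies inside that span. For a next step computed alike expect the barrier at ωB97M-V/def2-TZVP within 1.6 kcal/mol of its barrier at M06-2X/def2-TZVP plus the class's median: the sum lay that near in eight of ten or more of the steps counted. This step's own barriers, 88.5 kcal/mol at M06-2X/def2-TZVP and 82.8 kcal/mol at ωB97M-V/def2-TZVP, differ by 5.7 kcal/mol; the class's median added gives a sum of 83.1 kcal/mol, 0.3 kcal/mol away: within the allowance. This step belongs to the 127 steps counted.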